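Picture what the forecaster had on the desk, and what it lacked. It had the drawn structures, the bonds that change, and the question. It had no optimised geometry and no energy. You are in the same position for the next few minutes.

Start with the reactant, `C[C:4](=[C:2]([OH:5])[NH2:8])[CH3:6]`. C2 carries the hydroxyl oxygen O5 and the amino nitrogen N8, and it is joined by a double bond to C4. C4 in turn carries two methyl groups, and one of them is C6 with the hydrogen H6. On the other side of the arrow stand `C[C:4]([C-:2]=[NH2+:8])=[CH2:6]` and water, `[OH2:5]`. What has to happen? O5-H6 forms, C2-O5 breaks, and C6-H6 breaks. Go round the atoms that take part: H6, C6, C4, C2, O5 make a ring of five, and N8 stands outside that ring. As drawn, the organic product has a negative formal charge on C2 and a positive one on N8.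

Now the forecast. The forecaster reasoned that a ring of five atoms is a poor arrangement for handing a hydrogen across. It thought that the fragment left behind would carry separated charges, and that the amino group could steady them only in part. In the forecaster's view nothing in the reactant would help the step along. The barrier was therefore expected to be very high for a hydrogen shift. The forecaster judged that the products would lie well above the reactant. It reasoned that the separation of charge would appear only once the carbon-oxygen bond had stretched a good way. From this the forecaster concluded that the transition state should look like the products, with C2-O5 and C6-H6 both expected to be clearly elongated.

So much for reasoning from the drawing. What does the optimised saddle point look like? Take the carbon-oxygen bond to begin with. The calculation has C2-O5 measuring 1.38 Å at the reactant end of the path and C2-O5 measuring 1.79 Å at the transition state. On this length, the forecast of 1.95 Å for C2-O5 came out 0.16 Å too long.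

Next the bond from the methyl carbon to its hydrogen. The optimised structures show C6-H6 measuring 1.10 Å at the reactant end of the path and C6-H6 measuring 1.61 Å at the transition state. The forecast of 1.45 Å for C6-H6 came out 0.16 Å too short. Where is the hydrogen going? Toward the oxygen: the same geometry has O5-H6 measuring 1.10 Å, against O5-H6 measuring 0.97 Å at the product end of the path.

Lengths are one way to look at a bond; bond orders are another. A word on definitions: bond orders are Wiberg bond orders in the IAO basis and charges are IAO charges, at B3LYP-D3(BJ)/def2-SVP. With that settled, C2-O5 stands at 54% of its change in bond order at the transition state, and C6-H6 stands at 73% of its change in bond order. For the new bond to oxygen, O5-H6 stands at 65% of its change in bond order. As a single figure for all three, on average the three forming and breaking bonds stand at 64% of their change in bond order. Does the path pause anywhere? Here the path runs in one stage, and the computed measure for it is a synchronicity of 0.92 at the transition state. As to where the saddle point sits between the two ends, the blind forecast that the transition state would be late holds: the transition state is late.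

How high is it, then? You need the convention before any energy: what follows is electronic energy at M06-2X/def2-TZVP on geometries from B3LYP-D3(BJ)/def2-SVP in the gas phase wherever nothing else is named, with each barrier counted from the minimum at the reactant end of the path. Across the step, the calculation finds a reaction energy in electronic energy between the minima at the two ends of the path at M06-2X/def2-TZVP//B3LYP-D3(BJ)/def2-SVP in the gas phase that comes to 41.3 kcal/mol. You can also ask how the climb depends on the functional. One answer is a barrier of 77.1 kcal/mol in electronic energy above the minimum at the reactant end of the path at B3LYP-D3(BJ)/def2-SVP in the gas phase. Another is a barrier of 80.1 kcal/mol in electronic energy above the minimum at the reactant end of the path at ωB97M-V/def2-TZVP//B3LYP-D3(BJ)/def2-SVP in the gas phase. The third answer is a barrier of 82.2 kcal/mol in electronic energy above the minimum at the reactant end of the path at M06-2X/def2-TZVP//B3LYP-D3(BJ)/def2-SVP in the gas phase. For this quantity, the blind forecast of 68.0 kcal/mol for the barrier in electronic energy above the minimum at the reactant end of the path at M06-2X/def2-TZVP//B3LYP-D3(BJ)/def2-SVP in the gas phase came out 14.2 kcal/mol too low.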